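What can be read off the drawn structures before any energy is known? The methyl member starts from `C[n:2]1[o:4][c:7](=O)[o:5]1`, the hydrogen member from `O=[c:7]1[o:4][nH:2][o:5]1`. In each, N2 sits in the ring between the two oxygens O4 and O5, and both oxygens are joined to the carbonyl carbon C7. The step is `C[n:2]1[o:4][c:7](=O)[o:5]1>>C[N:2]=[O:4].O=[C:7]=[O:5]` for the methyl member. N2-O5 breaks and C7-O4 breaks, and the fragments that leave are carbon dioxide and a nitroso compound. The varied group stands on N2 itself, an atom that gives up a bond.

What would somebody who sees only these drawings say? The forecaster reasoned that the release of carbon dioxide would act on both members alike. It reasoned that a methyl group should push electron density onto the nitrogen, that this should add to the repulsion among the neighbouring lone pairs, and that the breaking nitrogen-oxygen bond should then stretch with less effort. The forecaster argued that an alkyl group would also stabilise the nitroso fragment as it forms, and that the transition state should feel part of that. With the carbon side shared, the forecaster expected a small gap in favour of methyl.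

Which convention do the energies follow? Throughout, barriers are counted from the minimum at the reactant end of the path; unless something else is named they are given in electronic energy, in the gas phase, at ωB97M-V/def2-TZVP//B3LYP-D3(BJ)/def2-SVP. On the order of the two members, the blind forecast that the methyl member would have the lower barrier holds: the barrier in electronic energy above the minimum at the reactant end of the path at ωB97M-V/def2-TZVP//B3LYP-D3(BJ)/def2-SVP in the gas phase for the methyl member, 32.3 kcal/mol, is lower than that for the hydrogen member, 35.4 kcal/mol. How wide is the separation? In the calculation, the barrier in electronic energy above the minimum at the reactant end of the path at ωB97M-V/def2-TZVP//B3LYP-D3(BJ)/def2-SVP in the gas phase of the methyl member lies 3.1 kcal/mol below that of the hydrogen member. The blind forecast of 2.5 kcal/mol for the gap by which the methyl member would lie below the other, both barriers taken in electronic energy above the minimum at the reactant end of the path at ωB97M-V/def2-TZVP//B3LYP-D3(BJ)/def2-SVP in the gas phase, came out 0.6 kcal/mol too small, which counts as a hit.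

What has to be known next is the saddle point of each member, where the reacting atoms form a ring of four atoms. One definition is needed: bond orders are Wiberg bond orders in the IAO basis, at B3LYP-D3(BJ)/def2-SVP. For the two breaking bonds, the two members are about the same in the N2-O5 distance, the C7-O4 distance, the share of its change in bond order that N2-O5 has made and the share of its change in bond order that C7-O4 has made, all at the transition state. As for its place along the path, the transition state is central in both members.

Where does the step end? At the product side, the reaction energy in electronic energy between the minima at the two ends of the path at ωB97M-V/def2-TZVP//B3LYP-D3(BJ)/def2-SVP in the gas phase for the hydrogen member, -29.2 kcal/mol, and that for the methyl member, -29.9 kcal/mol, are about the same.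

How does each climb look at the level of the geometries themselves? The methyl member shows a barrier of 26.3 kcal/mol in electronic energy above the minimum at the reactant end of the path at B3LYP-D3(BJ)/def2-SVP in the gas phase for the methyl member. The hydrogen member comes to a barrier of 29.9 kcal/mol in electronic energy above the minimum at the reactant end of the path at B3LYP-D3(BJ)/def2-SVP in the gas phase for the hydrogen member.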